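`[CH:2]#[N+:8][O-:7].C[CH:5]=[S:3]`

C2-S3 and O7-C5 have to be made, and no bond has to be broken outright, in `[CH:2]#[N+:8][O-:7].C[CH:5]=[S:3]>>C[C@@H:5]1[O:7][N:8]=[CH:2][S:3]1`. The step drawn here, read from left to right, is a 1,3-dipolar cycloaddition of a nitrile oxide to a thiocarbonyl group. On the left stands `[CH:2]#[N+:8][O-:7]`, fulminic acid, a chain of C2, N8 and O7: C2 carries one hydrogen and a triple bond to N8, N8 carries the formal plus charge and O7 the formal minus charge. Its partner `C[CH:5]=[S:3]` is thioacetaldehyde, in which C5 carries a methyl group and one hydrogen and is double-bonded to S3. The product `C[C@@H:5]1[O:7][N:8]=[CH:2][S:3]1` is a neutral five-membered ring, with S3 joined to C2 and C5, and O7 joined to C5 and N8. C2-N8, a triple bond in the reactant, is a double bond in the product. S3-C5 drops to a single bond. C5 now bears four different groups, the methyl group, hydrogen, S3 and O7, and the product is drawn as one mirror form at that carbon. Only the level of the energy changes: the geometries are those of B3LYP-D3(BJ)/def2-SVP; electronic energies in the gas phase are used throughout; reaction energies are differences between the separate, relaxed molecules of the two sides. At B3LYP-D3(BJ)/def2-SVP this step's reaction energy is -41.9 kcal/mol; at B3LYP-D3(BJ)/def2-TZVP it is -40.5 kcal/mol; that is a shift of +1.4 kcal/mol. Over 71 counted steps of this class, the median shift is +2.3 kcal/mol and eight of ten fall between +1.0 kcal/mol and +3.2 kcal/mol; this step, one of those counted, lies inside that span. For a further step of this class, the class's rule gives its reaction energy at B3LYP-D3(BJ)/def2-TZVP as the one at B3LYP-D3(BJ)/def2-SVP plus 2.3 kcal/mol, with a margin of 1.3 kcal/mol, as far as that span reaches from the median; what the margin covers is the shift's spread among the counted steps, not the error of either level. Applied to this step, the rule turns -41.9 kcal/mol into -39.6 kcal/mol (plus 2.3 kcal/mol), where B3LYP-D3(BJ)/def2-TZVP gives -40.5 kcal/mol; the difference, 0.9 kcal/mol, is inside the margin.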